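`[H]/N=[CH:3]/[C:7](O)=[C:5](\C)N`

With C5-H3 to be made and C3-H3 to be broken in `[H]/N=[CH:3]/[C:7](O)=[C:5](\C)N>>C[CH:5](N)[C:7](O)=[C:3]=N`, what happens to the atoms around them, and what does the barrier of this step come to?

The bonds that change in this step: a carbon-hydrogen bond forms, a carbon-hydrogen bond breaks, a carbon-carbon single bond becomes a double bond and a carbon-carbon double bond becomes a single bond; the members of its class, steps that start from one molecule, drawn from a public data set and recomputed here, share this pattern. Of a structure only the changing bonds, and which of them have an atom in common, decide on membership; 8 non-hydrogen atoms is the largest member's size.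

Start with the reactant, an open-chain molecule in which C7 is bonded to both C3 and C5. C3 carries H3 and a double bond to a nitrogen atom, and that nitrogen bears a hydrogen. C7 carries a hydroxyl group and is joined to C5 by a carbon-carbon double bond. C5 carries a methyl group and an amino group. H3 is the one atom that changes partner, from C3 to C5. At the saddle point the reacting atoms C3, C7, C5 and H3 form a ring of four atoms. C7-C3 rises to a double bond and C7-C5 drops to a single bond. The product is open-chain as well. In it, C3 carries two double bonds, one to C7 and one to nitrogen, and no hydrogen. C5 now carries the former H3 beside its methyl and amino groups.

Barriers from the minimum at the reactant end of the path, in electronic energy, in the gas phase, on geometries optimised at B3LYP-D3(BJ)/def2-SVP. From B3LYP/def2-SVP to B3LYP-D3(BJ)/def2-SVP this step's barrier goes from 78.0 kcal/mol to 77.9 kcal/mol: by -0.1 kcal/mol. In its class, 194 steps computed alike, the same change comes to -0.1 kcal/mol in the median and to between -0.6 kcal/mol and +0.3 kcal/mol in eight of ten: this step lies inside that span. A small median move, -0.1 kcal/mol: the allowance is what to mind; the barrier at B3LYP-D3(BJ)/def2-SVP of a next step computed alike is estimated by its barrier at B3LYP/def2-SVP with the class's median added, give or take 0.5 kcal/mol: of the steps counted, eight of ten or more bear that out. With nothing added this step's barriers at B3LYP/def2-SVP and at B3LYP-D3(BJ)/def2-SVP lie 0.1 kcal/mol apart; adding the median gives 77.9 kcal/mol and leaves 0.0 kcal/mol: within the allowance. This step is itself among the 194 steps counted.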